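On seeing `CC[C:8]#[N+:1][CH2-:4].C[C:5](C=O)=[CH2:2]>>CC[C:8]1=[N:1][CH2:4][CH2:2][C@:5]1(C)C=O` the forecaster thought of C4 as the atom that should attack. The step drawn here, read from left to right, is a 1,3-dipolar cycloaddition of a nitrile ylide to an alkene. Partner A is `[CH2-:4][N+:1]#[C:8]CC`, which bears N1, C4 and C8, and partner B is `[CH2:2]=[C:5](C)C=O`, which bears C2 and C5.

What can be read from the drawing alone? In partner A, C8 carries the ethyl group and is triply bound to N1, which bears the positive charge, and C4 at the far end bears the negative charge. In partner B, C5 carries a methyl group and the aldehyde, and C2 is the unsubstituted end of the double bond. Two bonds form, C8-C5 and C4-C2. The product holds a five-membered ring. In the product, C5 is bonded to four carbons.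

The drawing gives no distances and no energies, so what could be said before any calculation? The forecaster reasoned that partner A was electron rich and would react through its high-lying filled orbital. It reasoned that partner B was made electron poor by the conjugated aldehyde. The forecaster expected C4 to lead at C2, the open end of the alkene. The forecaster judged C8-C5 the harder bond to make because C8 carried the ethyl group and C5 carried both the methyl and the formyl group. C4-C2 was expected to be moderately advanced at the saddle point, while C8-C5 should still be long.

How high should the climb be? The forecaster argued that such a pair should have a small frontier-orbital gap. It expected a low electronic barrier from the separated molecules. The forecaster reasoned that making two new bonds and a five-membered ring would release a great deal of energy, and that this would pull the saddle point toward the reactants. The transition state should therefore be early.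

Each of these claims needs its own number, and an energy needs a convention before it means anything. Here, unless something else is named, an energy here is an electronic energy at ωB97M-V/def2-TZVP on geometries from B3LYP-D3(BJ)/def2-SVP in the gas phase and a barrier is counted from the separated molecules. Where does the saddle point stand, then? Counted from the complex, the calculation finds a barrier that comes to 4.7 kcal/mol in electronic energy above the complex of the two partners at ωB97M-V/def2-TZVP//B3LYP-D3(BJ)/def2-SVP in the gas phase. The other count gives a barrier that comes to -0.2 kcal/mol in electronic energy above the separated molecules at ωB97M-V/def2-TZVP//B3LYP-D3(BJ)/def2-SVP in the gas phase. The blind forecast of 6.0 kcal/mol for the barrier in electronic energy above the separated molecules at ωB97M-V/def2-TZVP//B3LYP-D3(BJ)/def2-SVP in the gas phase came out 6.2 kcal/mol too high. The separated molecules first bind to a complex that lies 4.9 kcal/mol below them; the saddle point lies above that complex and below the separated molecules: hence the minus sign.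

And what does the whole step release? The two sides of the step stand apart by a reaction energy of -74.0 kcal/mol in electronic energy between the separate, relaxed molecules of the two sides at ωB97M-V/def2-TZVP//B3LYP-D3(BJ)/def2-SVP in the gas phase.

Energies say nothing yet about shape, so what separates the reacting atoms at the saddle point? The structure at issue is the one in which the aldehyde carbonyl lies s-trans to the reacting C5-C2 double bond. The optimised geometry has C8-C5 measuring 2.58 Å at the transition state. The forecast of 2.85 Å for C8-C5 came out 0.27 Å too long. The other new bond shows C4-C2 measuring 2.47 Å. For this distance, The forecast of 2.25 Å for C4-C2 came out 0.22 Å too short. A yardstick is still needed for both, and the calculation supplies C8-C5 measuring 1.55 Å at the product end of the path and C4-C2 measuring 1.55 Å.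

A distance is one measure; what of the bonding itself? By bond order is meant the Wiberg bond order in the IAO basis, by charge the IAO charge, at B3LYP-D3(BJ)/def2-SVP. The forming bonds stand at a bond order of 0.11 for C8-C5 at the transition state and a bond order of 0.25 for C4-C2. Two other bonds belong in the same account, with a bond order of 1.62 for C5-C2 and a bond order of 1.40 for C4-N1.

Which pair of frontier orbitals faces the narrower gap? The calculation places the HOMO of partner A at -5.3 eV at B3LYP-D3(BJ)/def2-SVP and the LUMO of partner B at -1.8 eV at B3LYP-D3(BJ)/def2-SVP. The gap from the HOMO of partner A to the LUMO of partner B at B3LYP-D3(BJ)/def2-SVP, 3.5 eV, is smaller than the gap from the HOMO of partner B to the LUMO of partner A at B3LYP-D3(BJ)/def2-SVP, 7.0 eV. Has charge moved between the molecules by the saddle point? Partner A has given up 0.22 e of charge at the transition state, and partner B has taken up 0.22 e of charge at the transition state.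

One question remains: how far has the bond making gone along the path? C8-C5 has made 12% of its change in bond order at the transition state, and C4-C2 has made 24% of its change in bond order. The two forming bonds have made 18% of their change in bond order on average. As for the look of the saddle point, the blind forecast that the transition state would be early holds: this is an early transition state.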